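The groups at the reacting atoms can be read from `O=c1o[cH:5][cH:2][cH:9][cH:4]1.CC(C)[C:6](C)=[CH2:1]>>CC(C)[C@:6]1(C)[C@H:4]2C(=O)O[C@H:5]([CH:2]=[CH:9]2)[CH2:1]1`: in the six-membered ring of `O=c1[cH:4][cH:9][cH:2][cH:5]o1`, C4 stands next to the carbonyl carbon and C5 next to the ring oxygen, and each of these two carbons bears one hydrogen. In `[CH2:1]=[C:6](C)C(C)C`, C6 bears a methyl group and an isopropyl group, and C1 is a methylene end. As drawn, from left to right, this step is a Diels-Alder reaction of a 2-pyrone with an alkene. The ring carbons C5, C2, C9 and C4 form the reacting chain, and the C6-C1 double bond of the alkene adds across its two ends. Two bonds form: C4-C6 joins the carbon with the two alkyl groups to the ring carbon beside the carbonyl carbon, and C5-C1 joins the methylene end to the ring carbon beside the oxygen. C6-C1 drops to a single bond. In the ring, C4-C9 and C2-C5 each drop to a single bond, and C9-C2 rises to a double bond. The product `CC(C)[C@@:6]1(C)[CH2:1][C@H:5]2[CH:2]=[CH:9][C@@H:4]1C(=O)O2` has a new six-membered carbon ring, bridged across C4 and C5 by the ester group; C6 is now a quaternary centre, and C1 a methylene group between C5 and C6. Geometries from B3LYP-D3(BJ)/def2-SVP; on them electronic energies in the gas phase, barriers from the separated molecules. This step's barrier reads 17.3 kcal/mol at B3LYP-D3(BJ)/def2-SVP and 21.8 kcal/mol at ωB97M-V/def2-TZVP, a move by +4.5 kcal/mol. In its class, 180 steps computed alike, the same change comes to +4.7 kcal/mol in the median and to between +3.9 kcal/mol and +6.2 kcal/mol in eight of ten: this step lies inside that span. The barrier at ωB97M-V/def2-TZVP of a next step computed alike is estimated by its barrier at B3LYP-D3(BJ)/def2-SVP with the class's median added, give or take 1.5 kcal/mol: in the class itself that held for eight of ten or more of the steps. 4.5 kcal/mol is this step's miss with nothing added, 0.2 kcal/mol its miss with the median added (17.3 kcal/mol gives 22.0 kcal/mol, against 21.8 kcal/mol at ωB97M-V/def2-TZVP); the second is within the allowance. This step is one of the 180 steps counted.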